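`C=[C:8](/[N:7]=[N:6]/C)[CH:5](N)[CH3:2]`

I start with the ring. Six atoms carry everything that changes: H2, C2, C5, C8, N7 and N6. I trace them in the labelled reactant, `C=[C:8](/[N:7]=[N:6]/C)[CH:5](N)[CH3:2]`. H2 sits on C2, the methyl carbon. C2 is bonded to C5, the carbon that bears the amino group. C5 is bonded to C8, which also holds the terminal methylene group. C8 is bonded to N7, and N7 is double-bonded to N6, which carries a methyl group. The ring is closed once H2 reaches N6.

Now the products. One fragment is `N[CH:5]=[CH2:2]`. The other is `C=[C:8]=[N:7][NH:6]C`. I read off the changes by comparing the drawings. N6-H2 forms. C2-H2 breaks. C5-C8 breaks, and that is the cut that gives two molecules from one. C5-C2 rises to a double bond. C8-N7 rises to a double bond. N7-N6 drops to a single bond. That is one bond made, two bonds broken, three bonds shifted in order, all inside the ring.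

The whole reaction is `C=[C:8](/[N:7]=[N:6]/C)[CH:5](N)[CH3:2]>>N[CH:5]=[CH2:2].C=[C:8]=[N:7][NH:6]C`. The drawing tells me what changes. It is silent on the course. So I put my questions. Does the path run in one stage or in several? Where on the path does the transition state lie? How far has the carbon-carbon cleavage come there, set against the loss of the hydrogen from C2? How high is the barrier?

I need conventions before I read anything. For the bonds, bond orders are Wiberg bond orders in the IAO basis and charges are IAO charges. For the energies, what follows is electronic energy at B3LYP-D3(BJ)/def2-SVP in the gas phase wherever nothing else is named, with each barrier counted from the minimum at the reactant end of the path.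

I take the shape of the path as my opening question, and the path has a single stage. Good. I have no intermediate to look for.

Now I walk along it. I stop at a point near the middle of the stretch and look at three things in the molecule: where H2 stands between C2 and N6, how long C5-C8 has become, and what the energy is. In the calculation, 49% into the stretch of the path in which the bonds change, the electronic energy at B3LYP-D3(BJ)/def2-SVP in the gas phase stands at 44.8 kcal/mol above the minimum at the reactant end of the path; N6-H2 is 1.52 Å long (bond order 0.21), C2-H2 is 1.15 Å long (0.72), C5-C8 is 2.05 Å long (0.53).

Next I ask where the top is. Along the path, the transition state comes at 59% of the stretch of the path in which the bonds change. By the measure of the bonds, judged by how far the bond changes have come, the transition state is central.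

Then the two breaking bonds at that top. The computed bond orders say that at the transition state, C5-C8 and C2-H2 are about equally far along.

Now the height. The saddle point stands for a barrier of 49.9 kcal/mol in electronic energy above the minimum at the reactant end of the path at B3LYP-D3(BJ)/def2-SVP in the gas phase. On the same geometry, the second method yields a barrier of 59.4 kcal/mol in electronic energy above the minimum at the reactant end of the path at ωB97M-V/def2-TZVP//B3LYP-D3(BJ)/def2-SVP in the gas phase.

What remains is the product end. There I look at whether H2 has settled on N6, how far C5 and C8 stand apart, and where the energy is left. At the end of the stretch, 100% into the stretch of the path in which the bonds change, the electronic energy at B3LYP-D3(BJ)/def2-SVP in the gas phase stands at 33.7 kcal/mol above the minimum at the reactant end of the path; N6-H2 is 1.03 Å long (bond order 0.84), C2-H2 is 1.96 Å long (0.06), C5-C8 is 2.52 Å long (0.06).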